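`CCOC(=O)[C:7]#[C:3][C@@H:5](C)[O:9][CH:4]=[CH2:6]`

Let me read the drawing. C7 is an alkyne carbon, and it carries the ester group. C3 is the other alkyne carbon, and it is joined to C5. C5 carries a methyl group and a hydrogen, and it is bonded to O9. O9 sits on a vinyl group: C4 is bonded to O9, and C6 is the methylene end. The reaction as drawn: `CCOC(=O)[C:7]#[C:3][C@@H:5](C)[O:9][CH:4]=[CH2:6]>>CCOC(=O)[C:7]([CH2:6][CH:4]=[O:9])=[C:3]=[CH:5]C`.

I commit to what the two sides show. C6-C7 forms. O9-C5 breaks. C4-O9 rises to a double bond, and C4 and O9 end up as an aldehyde group. C5-C3 rises to a double bond. C6-C4 drops to a single bond. C3-C7 drops to a double bond. On the right, C7, C3 and C5 make an allene with C3 in the middle.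

The step drawn here, read from left to right, is a propargyl Claisen-type [3,3]-sigmatropic rearrangement to an allene.

In the computed transition state, the group on the carbon losing its bond to oxygen is pseudo-equatorial: seen along the breaking bond, it lies farther than that carbon's hydrogen from the carbon beyond the oxygen; the pseudo-axial arrangement was not computed, so this barrier is that of the pseudo-equatorial arrangement alone and is not shown to be the reaction's lowest.

From these structures the forecaster reasoned that no intermediate would form. It expected the path to run in one stage. It expected the transition state to sit midway between the two ends of the path. The forecaster reasoned that the methyl group and the alkyne would stabilise positive charge on C5. O9-C5 should then loosen ahead of the closure of C6-C7. The forecaster argued that the ester group would make C7 a better acceptor for C6, but it mistook the polarity: the ester makes the far alkyne carbon, C3, the electrophilic one. It thought that the ester group and the methyl group would trim the barrier.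

Now I walk the path. For the energies, barriers are counted from the minimum at the reactant end of the path; unless something else is named they are given in electronic energy, in the gas phase, at B3LYP-D3(BJ)/def2-SVP. For the bonds, by bond order is meant the Wiberg bond order in the IAO basis, by charge the IAO charge.

I watch C6-C7 and O9-C5. 4% into the stretch of the path in which the bonds change, the electronic energy at B3LYP-D3(BJ)/def2-SVP in the gas phase stands at 14.1 kcal/mol above the minimum at the reactant end of the path; C6-C7 is 2.67 Å long (bond order 0.05), O9-C5 is 1.47 Å long (0.87).

Where does the transition state lie? The transition state comes at 43% of the stretch of the path in which the bonds change. The blind forecast that the transition state would be central does not hold: the two forming and breaking bonds have made 37% of their change in bond order at the transition state, on average: by that measure (under 40% early, over 60% late) it is early; where it lies on the way, in per cent of the stretch, is another measure.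

How high is the barrier? The calculation gives a barrier in electronic energy above the minimum at the reactant end of the path at ωB97M-V/def2-TZVP//B3LYP-D3(BJ)/def2-SVP in the gas phase that comes to 29.0 kcal/mol. Next to it stands a barrier in electronic energy above the minimum at the reactant end of the path at B3LYP-D3(BJ)/def2-SVP in the gas phase that comes to 23.7 kcal/mol. The blind forecast of 27.0 kcal/mol for the barrier in electronic energy above the minimum at the reactant end of the path at B3LYP-D3(BJ)/def2-SVP in the gas phase lies 3.3 kcal/mol over the calculated value.

Do the two bonds change together or one after the other? O9-C5 and C6-C7 are about equally far along at the transition state. I take each bond in turn. O9-C5 is half changed at 49% of the stretch of the path in which the bonds change. C6-C7 is half changed at 53% of that stretch. As for the sequence, the blind forecast that O9-C5 would change before C6-C7 along the path stays open: the calculation does not settle it.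

On the shape of the path, the forecast that the path would run in one stage holds: along the path the bonds change in one stage.

Back to C6-C7 and O9-C5. 75% into the stretch of the path in which the bonds change, the electronic energy at B3LYP-D3(BJ)/def2-SVP in the gas phase stands at 5.4 kcal/mol above the minimum at the reactant end of the path; C6-C7 is 1.79 Å long (bond order 0.79), O9-C5 is 2.08 Å long (0.15).

At 75% of that stretch the path is not yet at its end: the energy there lies 32.0 kcal/mol above the minimum at the product end of the path. The step has a reaction energy in electronic energy between the minima at the two ends of the path at B3LYP-D3(BJ)/def2-SVP in the gas phase that comes to -26.6 kcal/mol.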